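Let us start with the molecule itself, `[CH:5]1=[CH:7][CH2:6][N:3]=[N:1][CH2:2]1`, and you can read the whole problem off the drawing. It is a six-membered ring. On one side you find a carbon-carbon double bond between C5 and C7. On the opposite side you find a nitrogen-nitrogen double bond between N1 and N3. What holds the two sides to each other? Two methylene groups: C2 sits between C5 and N1, and C6 sits between C7 and N3. Every ring carbon carries only hydrogen, and the drawing looks the same read from either end.

Now look at what comes out: `[CH:5]([CH:7]=[CH2:6])=[CH2:2]` and `[N:3]#[N:1]`. Two bonds break, C6-N3 and C2-N1, and these are the two links from the methylene groups to the nitrogens. The drawn structures show the remainder. C6-C7 rises to a double bond, and C5-C2 rises to a double bond. C7-C5 drops to a single bond. The nitrogen pair N1-N3 goes from a double bond as drawn to a triple bond as drawn.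

So what is open? Three questions. Do the two carbon-nitrogen bonds go one after the other, or as a pair? Where on the path does the transition state lie? And how high is the barrier?

Two conventions are needed for the walk along the path. For the energies: unless something else is named, an energy here is an electronic energy at B3LYP-D3(BJ)/def2-SVP in the gas phase, and a barrier is counted from the minimum at the reactant end of the path. For the bonds: by bond order is meant the Wiberg bond order in the IAO basis, by charge the IAO charge.

Start from the reactant end and keep your eyes on the two methylene-to-nitrogen links, comparing one with the other. In the calculation, at 26% of the stretch of the path in which the bonds change the electronic energy at B3LYP-D3(BJ)/def2-SVP in the gas phase is 9.3 kcal/mol above the minimum at the reactant end of the path, with C6-N3 at 1.82 Å (bond order 0.61), C2-N1 at 1.82 Å (0.61). Where is the saddle point? In the computed path the transition state comes at 28% of the stretch of the path in which the bonds change. And how does that count on the scale of bond change? Here judged by how far the bond changes have come, the transition state is early.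

How high is the top, then? The path's own answer is a barrier of 9.3 kcal/mol in electronic energy above the minimum at the reactant end of the path at B3LYP-D3(BJ)/def2-SVP in the gas phase. A second energy on the same geometries gives a barrier of 12.5 kcal/mol in electronic energy above the minimum at the reactant end of the path at ωB97M-V/def2-TZVP//B3LYP-D3(BJ)/def2-SVP in the gas phase.

Now the question of order. Are the two links treated alike all the way? The calculation finds that along the path C6-N3 and C2-N1 change together. Does the path pause anywhere? As computed, the path runs in one stage.

Move on to the product end. What is there to look at? The same two distances, from C6 to N3 and from C2 to N1, and the energy beside them. Close to the end of the stretch, at 97% of the stretch of the path in which the bonds change the electronic energy at B3LYP-D3(BJ)/def2-SVP in the gas phase is 21.9 kcal/mol below the minimum at the reactant end of the path, with C6-N3 at 2.50 Å (bond order 0.06), C2-N1 at 2.50 Å (0.06).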